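What sits on or next to the reacting atoms? In both reactions an unsaturated aldehyde meets the cyclopropene `[CH:3]1=[CH:1]C1`. The chloro member starts from `[CH2:4]=[C:5](Cl)[CH:7]=[O:9]` and the ethyl member from `[CH2:4]=[C:5]([CH:7]=[O:9])CC`. The one change is the group on C5. As drawn, C4-C1 forms and O9-C3 forms, C5-C7 rises to a double bond, and C4-C5, C7-O9 and C1-C3 each drop to a single bond. No new bond ends at C5; it stands next to C4 and next to C7. The product holds a six-membered ring built from C1, C3, O9, C7, C5 and C4, fused to the three-membered ring.

What should the change do? The forecaster reasoned that the aldehyde would act as the electron-poor partner, with its empty orbital in control. It expected the cyclopropene to donate from its filled orbital. The forecaster argued that the chloro group would pull electron density out of the aldehyde and lower that orbital. It reasoned that the ethyl group would raise that orbital slightly. The chloro member should have the lower barrier, and the forecaster guessed a size for the gap.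

The barriers come next: the level is ωB97M-V/def2-TZVP//B3LYP-D3(BJ)/def2-SVP in the gas phase and the energies are given in electronic energy, unless something else is named; a barrier is counted from the separated molecules. Each member's transition state is the exo one; the endo paths are not compared here. On the ordering of the two members, the blind forecast that the chloro member would have the lower barrier holds: the barrier in electronic energy above the separated molecules at ωB97M-V/def2-TZVP//B3LYP-D3(BJ)/def2-SVP in the gas phase for the chloro member, 14.9 kcal/mol, is lower than that for the ethyl member, 18.8 kcal/mol. The blind forecast of 2.0 kcal/mol for the gap by which the chloro member would lie below the other, both barriers taken in electronic energy above the separated molecules at ωB97M-V/def2-TZVP//B3LYP-D3(BJ)/def2-SVP in the gas phase, came out 1.9 kcal/mol too small, which counts as a hit. In the calculation, the barrier in electronic energy above the separated molecules at ωB97M-V/def2-TZVP//B3LYP-D3(BJ)/def2-SVP in the gas phase of the chloro member lies 3.9 kcal/mol below that of the ethyl member.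

What do the two transition states look like? By bond order is meant the Wiberg bond order in the IAO basis, by charge the IAO charge, at B3LYP-D3(BJ)/def2-SVP. The group on C5 stands next to C4, and the new bond at C4 is the one to ask about next. The optimised structure has 2.13 Å for C4-C1 and 2.30 Å for O9-C3 at the transition state of the chloro member, and the calculation sets beside it 2.15 Å for C4-C1 and 2.26 Å for O9-C3 at the transition state of the ethyl member. The two members are about the same in the C4-C1 distance, the charge on C4, the charge on O9, the charge on C1 and the charge on C3, all at the transition state. The other new bond closes at O9, on the C7 side of C5. O9-C3 at the transition state of the chloro member, 2.30 Å, is longer than that bond at the transition state of the ethyl member, 2.26 Å.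

How far has each bond come? At the transition state of the chloro member, C4-C1 is further along than O9-C3. For the step as a whole, the transition state is early in both members.

Where does the step end? Each product is drawn with C5-C7 as its ring double bond. Here the calculation finds that the reaction energy in electronic energy between the separate, relaxed molecules of the two sides at ωB97M-V/def2-TZVP//B3LYP-D3(BJ)/def2-SVP in the gas phase for the chloro member, -56.7 kcal/mol, is lower than that for the ethyl member, -53.3 kcal/mol.

What do the barriers look like with the energies of the geometry method? Computed once more, the barrier in electronic energy above the separated molecules at B3LYP-D3(BJ)/def2-SVP in the gas phase for the ethyl member, 12.0 kcal/mol, is higher than that for the chloro member, 8.3 kcal/mol.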